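Look at what the forecaster had in front of it: the structures, the bonds that change, the level and the medium. What was hidden from it? Every number of the calculation. Start where it started, with the drawing: `CC(C)C[C@:9]1(C)[CH:5]=[CH:1][CH2:3][S:2]1(=O)=O>>CC(C)C/[C:9](C)=[CH:5]\[CH:1]=[CH2:3].O=[S:2]=O`.

The step drawn here, read from left to right, is a cheletropic loss of sulfur dioxide from a 3-sulfolene to a diene.

The ring on the left has five atoms, one of them sulfur. S2 carries two oxygens. C9 carries a methyl group and an isobutyl group, while C3 is a plain methylene. Two bonds break, C9-S2 and C3-S2. C9-C5 and C1-C3 each rise to a double bond, and C5-C1 drops to a single bond.

What can you reason from that alone? The forecaster reasoned that forming sulfur dioxide and a conjugated diene would make the step exothermic, and it concluded that the transition state would be early. The forecaster thought that C9-S2 should be the weaker bond, with a quaternary carbon at its end. It expected that bond to stretch further at the transition state than C3-S2 at the methylene end, and both to lie beyond a normal carbon-sulfur single bond. The forecaster reasoned that the alkyl groups on C9 should lower the barrier relative to the parent ring.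

Now open the calculation. How many stages does the path have, and what marks its top? The path runs in one stage, and the transition state shows a single imaginary frequency of 317i cm-1.

Take the bond at the substituted carbon. The optimised structure has C9-S2 measuring 1.90 Å at the reactant end of the path and C9-S2 measuring 2.41 Å at the transition state. The forecast of 2.50 Å for C9-S2 was 0.09 Å too long, which counts as a hit.

Now the bond at the methylene end. Here the calculation has C3-S2 measuring 1.84 Å at the reactant end of the path and C3-S2 measuring 2.29 Å at the transition state. For this distance, the forecast of 2.30 Å for C3-S2 was 0.01 Å too long, which counts as a hit. C3-S2 at the transition state, 2.29 Å, is shorter than C9-S2, 2.41 Å.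

Which bond does the motion over the top stretch? C9-S2 makes up 31% of the stretching of the two breaking bonds in the imaginary mode, and C3-S2 makes up 69% of the stretching of the two breaking bonds in the imaginary mode.

Now to the electrons. The bond orders are of Wiberg's kind, in the IAO basis and the charges are IAO charges, at B3LYP-D3(BJ)/def2-SVP. The breaking bonds show a bond order of 0.29 for C9-S2 at the transition state and a bond order of 0.36 for C3-S2. The carbon chain of the coming diene shows a bond order of 1.32 for C9-C5, a bond order of 1.35 for C1-C3 and a bond order of 1.52 for C5-C1.

What about the charges? On the departing sulfur you read S2 with a charge of 1.87 e at the reactant end of the path and S2 with a charge of 1.48 e at the transition state. The substituted carbon has C9 with a charge of -0.12 e at the reactant end of the path and C9 with a charge of 0.01 e at the transition state. The methylene end has C3 with a charge of -0.44 e at the reactant end of the path and C3 with a charge of -0.34 e at the transition state.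

How far along is each breaking bond? C9-S2 stands at 61% of its change in bond order, and C3-S2 stands at 52% of its change in bond order. The two breaking bonds have made 57% of their change in bond order on average. On the look of the transition state as a whole, the blind forecast that the transition state would be early does not hold: this is a central transition state.

One question remains: how high is the climb? Barriers are counted from the minimum at the reactant end of the path; unless something else is named they are given in electronic energy, in the gas phase, at ωB97M-V/def2-TZVP//B3LYP-D3(BJ)/def2-SVP. For the step drawn here the calculation arrives at a barrier of 33.4 kcal/mol in electronic energy above the minimum at the reactant end of the path at ωB97M-V/def2-TZVP//B3LYP-D3(BJ)/def2-SVP in the gas phase. The blind forecast of 33.0 kcal/mol for the barrier in electronic energy above the minimum at the reactant end of the path at ωB97M-V/def2-TZVP//B3LYP-D3(BJ)/def2-SVP in the gas phase was 0.4 kcal/mol too low, which counts as a hit.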